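The bonds to make and break in `N[NH:2][NH:5][CH2:7][CH3:8]>>N/[N:2]=[NH+:5]\[CH2-:7].[CH4:8]` are these: C8-H2 forms, C7-C8 breaks and N2-H2 breaks.

A carbon-hydrogen bond forms, a carbon-carbon bond breaks, a hydrogen-nitrogen bond breaks and a nitrogen-nitrogen single bond becomes a double bond: this pattern the step shares with the other members of its class, steps that start from one molecule, all from a public data set, all recomputed alike.

For the class it counts which bonds change and which of them share an atom, nothing else in the molecule; no member has more than 10 non-hydrogen atoms.

What is the reactant? `[CH3:8][CH2:7][NH:5][NH:2]N` is an open chain of three nitrogen atoms with an ethyl group at one end. N2, the middle nitrogen, carries H2 and an amino group, and it is joined by a single bond to N5. N5 carries one hydrogen and the methylene carbon C7, and C7 carries the methyl carbon C8. No atom bears a formal charge.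

Where does H2 go? It passes from N2 to C8 in the same step, and the methyl carbon C8 parts from C7. C8 with its three hydrogens and H2 is methane, `[CH4:8]`. At the saddle point the reacting atoms form a ring of five atoms: N2, N5, C7, C8 and H2.

What is new in the other product? In `[CH2-:7]/[NH+:5]=[N:2]\N`, N2-N5 is a double bond. N2 carries the amino group and no hydrogen, N5 carries its hydrogen and a formal positive charge, and C7 is a methylene end with a formal negative charge. The molecule as a whole is neutral.

Gas phase, electronic energies, barriers from the minimum at the reactant end of the path; the geometries come from B3LYP-D3(BJ)/def2-SVP.

Between B3LYP/def2-SVP and B3LYP-D3(BJ)/def2-SVP this step's barrier moves by -1.0 kcal/mol: from 67.0 kcal/mol to 66.0 kcal/mol.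

That move has a median of -0.4 kcal/mol in its class (57 steps computed alike) and runs from -0.9 kcal/mol to +0.3 kcal/mol in eight of ten: this step lies under the lower end of that span.

In the median the class hardly moves, by -0.4 kcal/mol: what matters is the allowance; take the barrier at B3LYP/def2-SVP of a next step computed alike and add the median of its class; the barrier at B3LYP-D3(BJ)/def2-SVP should lie within 0.7 kcal/mol of that: eight of ten or more of the counted steps lay inside.

With nothing added this step's barriers at B3LYP/def2-SVP and at B3LYP-D3(BJ)/def2-SVP lie 1.0 kcal/mol apart; once the median is added the distance is 0.6 kcal/mol (the sum: 66.6 kcal/mol): within the allowance; the allowance is the longer of the span's two sides from the median, so a step beyond the end nearer the median can still lie within the allowance.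

This step belongs to the 57 steps counted.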